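Let us start with what stands on the board, the step as drawn: `CC(C)(C)c1ccc[c:3]([O:1][C:9](C)=[S:7])c1>>CC(C)(C)c1ccc[c:3]([S:7][C:9](C)=[O:1])c1`. On the left, the ring carbon C3 carries O1, and O1 is joined to C9. C9 bears a methyl group and is double-bonded to S7. The two ring positions flanking C3 hold hydrogen, and a tert-butyl group stands on the ring with one ring carbon between it and C3. On the right, C3 carries S7, and C9 still bears its methyl group, now double-bonded to O1. Reading from left to right, C3-S7 forms and C3-O1 breaks. O1-C9 rises to a double bond, and C9-S7 drops to a single bond. The tert-butyl group and the methyl group stay where they are, on the ring and on C9.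

The step drawn here, read from left to right, is a 1,3 shift of an aryl group from oxygen to sulfur in O-aryl thiono compounds.

We have one saddle point here, and the minima on both sides of it, all optimised at B3LYP-D3(BJ)/def2-SVP. Every other level we bring to the board is a single point on those structures. So what do we want to know? How high is the barrier for this shift? What reaction energy stands beside it? And how far do those two numbers differ from level to level?

Unless the sentence names something else, read every energy as electronic energy at B3LYP-D3(BJ)/def2-SVP in the gas phase and every barrier as measured from the reactant at its lowest located minimum. For the level of the optimisation, the calculation gives a 42.2 kcal/mol barrier at B3LYP-D3(BJ)/def2-SVP in the gas phase, in electronic energy, above the reactant at its lowest located minimum. Beside it stands a -11.0 kcal/mol reaction energy at B3LYP-D3(BJ)/def2-SVP in the gas phase, in electronic energy, between the reactant and the product, each at its lowest located minimum.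

Now we go through the other levels name by name, and we begin with the other basis set under the same name. Here we have a 40.1 kcal/mol barrier at B3LYP-D3(BJ)/def2-TZVP//B3LYP-D3(BJ)/def2-SVP in the gas phase, in electronic energy, above the reactant at its lowest located minimum. The step itself comes with a -13.3 kcal/mol reaction energy at B3LYP-D3(BJ)/def2-TZVP//B3LYP-D3(BJ)/def2-SVP in the gas phase, in electronic energy, between the reactant and the product, each at its lowest located minimum. Set against B3LYP-D3(BJ)/def2-SVP, B3LYP-D3(BJ)/def2-TZVP//B3LYP-D3(BJ)/def2-SVP lowers the barrier, counted from the reactant at its lowest located minimum, by 2.1 kcal/mol; both barriers are in electronic energy in the gas phase.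

What do we get from the next name on the board? We write down a 43.2 kcal/mol barrier at PBE0-D3(BJ)/def2-SVP//B3LYP-D3(BJ)/def2-SVP in the gas phase, in electronic energy, above the reactant at its lowest located minimum. Its partner for the whole step is a -11.1 kcal/mol reaction energy at PBE0-D3(BJ)/def2-SVP//B3LYP-D3(BJ)/def2-SVP in the gas phase, in electronic energy, between the reactant and the product, each at its lowest located minimum.

Two levels remain, and they share a name. What do they give for this same saddle point? The calculation arrives at a 46.6 kcal/mol barrier at ωB97X-D/def2-SVP//B3LYP-D3(BJ)/def2-SVP in the gas phase, in electronic energy, above the reactant at its lowest located minimum. For the step from left to right we note a -10.3 kcal/mol reaction energy at ωB97X-D/def2-SVP//B3LYP-D3(BJ)/def2-SVP in the gas phase, in electronic energy, between the reactant and the product, each at its lowest located minimum. Set against B3LYP-D3(BJ)/def2-SVP, ωB97X-D/def2-SVP//B3LYP-D3(BJ)/def2-SVP raises the barrier, counted from the reactant at its lowest located minimum, by 4.4 kcal/mol; both barriers are in electronic energy in the gas phase.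

The last entry on the board is a 44.7 kcal/mol barrier at ωB97X-D/def2-TZVP//B3LYP-D3(BJ)/def2-SVP in the gas phase, in electronic energy, above the reactant at its lowest located minimum. Next to it we write a -12.5 kcal/mol reaction energy at ωB97X-D/def2-TZVP//B3LYP-D3(BJ)/def2-SVP in the gas phase, in electronic energy, between the reactant and the product, each at its lowest located minimum. Set against B3LYP-D3(BJ)/def2-SVP, ωB97X-D/def2-TZVP//B3LYP-D3(BJ)/def2-SVP raises the barrier, counted from the reactant at its lowest located minimum, by 2.5 kcal/mol; both barriers are in electronic energy in the gas phase.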